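Begin with what the forecaster could see: the drawn structures, the bonds that change, and what was asked. Every computed number stayed hidden from it. The step as drawn is `C[B:9](C)[C@H:7]1[CH:8]=[CH:5][CH:6]=[C:3]1c1ccncc1>>C[B:9](C)[C@@H:8]1[CH:7]=[C:3](c2ccncc2)[CH:6]=[CH:5]1`. As drawn, from left to right, this step is a [1,5]-sigmatropic shift of a boryl group around a cyclopentadiene ring.

What can be read off this drawing? Boron carries two methyl groups and sits on C7, the saturated carbon of a five-membered ring that also holds C8, C5, C6 and C3. C3 bears the pyridine ring. B9-C7 breaks and B9-C8 forms, so boron ends on the neighbouring ring carbon. In the drawing, C7-C3 and C5-C6 rise to double bonds, while C8-C5 and C6-C3 drop to single bonds.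

What has to be known beyond the drawing? Three things: how high the pass is, how long the two boron-carbon distances are at its top, and where on the path that top lies.

The forecaster pictured the empty p orbital on boron reaching over to the neighbouring pi bond as the group slid across the ring edge. It reasoned that this orbital would stabilise a bridged arrangement and that the migration should be facile. The forecaster judged the two ends of the step to be close in energy, so the transition state should be central. Boron would then bridge C7 and C8 almost symmetrically. The forecaster assumed that both boron-carbon distances would stretch beyond a normal single bond, with the breaking bond a little longer than the forming one.

Start with geometry, since a distance needs a reference. The two ends of the path frame the question, with B9-C7 measuring 1.61 Å at the reactant end of the path and B9-C8 measuring 1.62 Å at the product end of the path. What happens at the top? The optimised saddle point has B9-C8 measuring 1.76 Å at the transition state. The forecast of 1.95 Å for B9-C8 is 0.19 Å longer than the calculated value. The departing bond is the next thing to check, and the same structure has B9-C7 measuring 1.82 Å. The forecast of 2.05 Å for B9-C7 is 0.23 Å longer than the calculated value.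

Now the energies. Energies are given in electronic energy at ωB97M-V/def2-TZVP//B3LYP-D3(BJ)/def2-SVP in the gas phase, unless something else is named, and a barrier is counted from the minimum at the reactant end of the path. What separates the two ends of the path? The calculation arrives at a reaction energy of 1.8 kcal/mol in electronic energy between the minima at the two ends of the path at ωB97M-V/def2-TZVP//B3LYP-D3(BJ)/def2-SVP in the gas phase. And what does the passage itself cost? For this shift there is a 4.2 kcal/mol barrier in electronic energy above the minimum at the reactant end of the path at ωB97M-V/def2-TZVP//B3LYP-D3(BJ)/def2-SVP in the gas phase. The blind forecast of 12.0 kcal/mol for the barrier in electronic energy above the minimum at the reactant end of the path at ωB97M-V/def2-TZVP//B3LYP-D3(BJ)/def2-SVP in the gas phase lies 7.8 kcal/mol over the calculated value.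

That leaves the question of where the top lies, and lengths alone cannot answer it. By bond order is meant the Wiberg bond order in the IAO basis, by charge the IAO charge, at B3LYP-D3(BJ)/def2-SVP. Does the electron count on the moving group shift on the way up? The calculation sets B9 with a charge of 0.34 e at the reactant end of the path beside B9 with a charge of 0.28 e at the transition state. The carbon that boron departs from has C7 with a charge of -0.24 e at the reactant end of the path beside C7 with a charge of -0.19 e at the transition state. The carbon that receives it has C8 with a charge of -0.13 e at the reactant end of the path beside C8 with a charge of -0.19 e at the transition state.

What of the bonds themselves? The two boron-carbon contacts show a bond order of 0.56 for B9-C8 and a bond order of 0.49 for B9-C7. Around the ring, the transition state has a bond order of 1.28 for C7-C3 and a bond order of 1.50 for C5-C6. Two further ring bonds show a bond order of 1.25 for C8-C5 and a bond order of 1.35 for C6-C3.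

How far along the way does that put the boron-carbon pair? B9-C8 has covered 61% of the way to its product bond order, and B9-C7 has covered 53% of the way to its product bond order. On average the two forming and breaking bonds stand at 57% of their change in bond order. The blind forecast that the transition state would be central holds: the transition state is central.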